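`NC(=O)[CH:1]=[CH2:8].Fc1cc(F)cc([C:2](=[O:5])[O:9][OH:3])c1`

C1 carries a primary amide group and is double-bonded to C8, a terminal methylene end. In the other molecule, C2 carries a ring with two fluorine atoms, a double bond to O5 and a single bond to O9; O9 is bonded to O3, which bears H3. The step as drawn is `NC(=O)[CH:1]=[CH2:8].Fc1cc(F)cc([C:2](=[O:5])[O:9][OH:3])c1>>NC(=O)[C@H:1]1[CH2:8][O:3]1.Fc1cc(F)cc([C:2]([OH:5])=[O:9])c1`. The step drawn here, read from left to right, is an epoxidation of an alkene by a peracid (the Prilezhaev reaction). Drawn from left to right, C8-O3, C1-O3 and H3-O5 form, while O3-H3 and O3-O9 break. C8-C1 drops to a single bond, C2-O5 drops to a single bond and O9-C2 gains double-bond character.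

The forecaster reasoned that the amide group on C1 would make the alkene a poor nucleophile toward O3, and it reasoned that the two fluorine atoms would partly compensate. The forecaster concluded that the barrier should rest on the balance of these two effects. The forecaster expected the oxygen transfer to carbon to be more advanced than the proton shift, so C8-O3 should change before O3-H3. The forecaster judged that the transition state would be central, with O3-O9 lengthened and the proton still on O3. The path should run in one continuous stage, with the proton motion following smoothly and no pause at an intermediate.

Energies and bond orders now take over. Energies are given in electronic energy at B3LYP-D3(BJ)/def2-SVP in the gas phase and a barrier is counted from the complex of the two partners, unless something else is named. Here by bond order is meant the Wiberg bond order in the IAO basis, by charge the IAO charge.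

Attention goes to O3 and its distances to C8 and C1. Once 4% of the stretch of the path in which the bonds change lies behind, the electronic energy at B3LYP-D3(BJ)/def2-SVP in the gas phase has come to 10.5 kcal/mol above the complex of the two partners; C8-O3 measures 2.36 Å (bond order 0.06), C1-O3 measures 2.51 Å (0.05), H3-O5 measures 1.71 Å (0.11), O3-H3 measures 1.00 Å (0.73), O3-O9 measures 1.48 Å (0.91).

Where does the transition state lie? The transition state comes at 42% of the stretch of the path in which the bonds change. How far have the bonds come there? The blind forecast that the transition state would be central does not hold: judged by how far the bond changes have come at the transition state, 28% on average (under 40% early, over 60% late), the transition state is early; the per cent of the stretch says where it lies on the way, which is another measure.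

How high is the barrier? The calculation gives a barrier that comes to 28.8 kcal/mol in electronic energy above the complex of the two partners at ωB97M-V/def2-TZVP//B3LYP-D3(BJ)/def2-SVP in the gas phase. The path's own level yields a barrier that comes to 20.0 kcal/mol in electronic energy above the complex of the two partners at B3LYP-D3(BJ)/def2-SVP in the gas phase. The blind forecast of 22.0 kcal/mol for the barrier in electronic energy above the complex of the two partners at B3LYP-D3(BJ)/def2-SVP in the gas phase turned out 2.0 kcal/mol too high, which counts as a hit.

In what sequence do C8-O3 and O3-H3 change? The blind forecast that C8-O3 would change before O3-H3 along the path holds: along the path C8-O3 changes before O3-H3. In numbers, C8-O3 has made half of its change by 51% of the stretch of the path in which the bonds change, and O3-H3 has made half of its change by 81% of that stretch. And the peroxide bond O3-O9? Along the path O3-H3 lags behind O3-O9. What of the two bonds of the proton? Along the path H3-O5 and O3-H3 change together. Concerning the shape of the path, the blind forecast that the path would run in one stage holds: the path runs in one stage.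

Attention then turns to H3 and its two neighbours O3 and O5. Once 100% of the stretch of the path in which the bonds change lies behind, the electronic energy at B3LYP-D3(BJ)/def2-SVP in the gas phase has come to 26.7 kcal/mol below the complex of the two partners; C8-O3 measures 1.48 Å (bond order 0.91), C1-O3 measures 1.71 Å (0.80), H3-O5 measures 1.00 Å (0.70), O3-H3 measures 1.60 Å (0.15), O3-O9 measures 2.28 Å (0.03). At 100% of that stretch the path is not yet at its end: the energy there lies 31.6 kcal/mol above the minimum at the product end of the path. The step has a reaction energy that comes to -58.3 kcal/mol in electronic energy between the minima at the two ends of the path at B3LYP-D3(BJ)/def2-SVP in the gas phase.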